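`C[C:2]#[CH:7].Fc1ccccc1[S:4][OH:1]`

Notes on this one. Bonds to make: C7-H1 and C2-S4. Bond to break: O1-H1. The reaction as drawn is `C[C:2]#[CH:7].Fc1ccccc1[S:4][OH:1]>>C[C:2](=[CH2:7])[S@:4](c1ccccc1F)=[O:1]`.

As drawn, from left to right, this step is a syn addition of a sulfenic acid to an alkyne over five centres, giving the vinyl sulfoxide.

Reading the left side, the alkyne has a terminal carbon, C7, carrying its own hydrogen, and an inner carbon, C2, carrying the methyl group. C7-C2 is drawn as a triple bond there and as a double bond on the right. The sulfenic acid has a benzene ring with fluorine on the ring carbon next to the one bearing the sulfur, S4; S4 carries the oxygen, O1, and O1 carries H1. On the right, C2 carries S4, the methyl group and C7, while C7 is a methylene end that has picked up H1. S4 keeps the ring and O1, with S4-O1 going from a single to a double bond, and O1 has lost H1. Three atoms need tracking, then: H1, which moves from O1 to C7; S4, which ends up on C2; and O1, which stays on S4 throughout.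

Conventions for these notes: the setting, unless another is named: electronic energy, B3LYP-D3(BJ)/def2-SVP, the gas phase, with a barrier measured from the complex of the two partners. Also, by bond order is meant the Wiberg bond order in the IAO basis.

Now to the path, with O1-H1, C7-H1 and C2-S4 in view: 3% of the way along the stretch of the path in which the bonds change, the electronic energy at B3LYP-D3(BJ)/def2-SVP in the gas phase lies 6.0 kcal/mol above the complex of the two partners; C7-H1 measures 1.83 Å (bond order 0.08), C2-S4 measures 2.79 Å (0.06), O1-H1 measures 0.99 Å (0.77).

Where along the stretch does the transition state lie? 44% of the stretch of the path in which the bonds change lies before the transition state.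

And how far have the three bonds moved by then? At the transition state the three forming and breaking bonds stand, on average, at 41% of their change in bond order; under 40% counts as early and over 60% as late, so it is central; the per cent of the stretch measures something else, the place on the way.

How high is that saddle point? The climb comes out as a barrier of 16.3 kcal/mol at B3LYP-D3(BJ)/def2-SVP in the gas phase, in electronic energy, above the complex of the two partners. The same saddle point carries a barrier of 20.0 kcal/mol at ωB97M-V/def2-TZVP//B3LYP-D3(BJ)/def2-SVP in the gas phase, in electronic energy, above the complex of the two partners.

Do O1-H1 and C7-H1 change together or one after the other? Along the path O1-H1 and C7-H1 change together. And O1-H1 and C7-H1 are about equally far along at the transition state.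

Which has come further at the transition state, C7-H1 or C2-S4? At the transition state, C7-H1 and C2-S4 are about equally far along.

How far along the stretch does each bond get to the midpoint of its change? C7-H1 has made half of its change by 46% of the stretch of the path in which the bonds change; O1-H1 has made half of its change by 46% of that stretch. C2-S4 has made half of its change by 50% of that stretch.

The path runs in one stage.

Now C7-H1, C2-S4 and O1-H1 again: 99% of the way along the stretch of the path in which the bonds change, the electronic energy at B3LYP-D3(BJ)/def2-SVP in the gas phase lies 10.4 kcal/mol below the complex of the two partners; C7-H1 measures 1.10 Å (bond order 0.90), C2-S4 measures 2.00 Å (0.75), O1-H1 measures 2.02 Å (0.04).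

From the point at 99% of that stretch the energy has 4.6 kcal/mol yet to fall to the minimum at the product end of the path. The step carries a reaction energy of -15.0 kcal/mol at B3LYP-D3(BJ)/def2-SVP in the gas phase, in electronic energy, between the minima at the two ends of the path.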